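What happens, bond by bond, in the step `Cl[C:6]1=[CH:8]C[CH:4]=[CH:9]1.C[C:2](c1ncco1)=[S:7]>>C[C@:2]1(c2ncco2)[C@H:8]2C[C@H:4]([CH:9]=[C:6]2Cl)[S:7]1`, and how high is its barrier? The bonds change in a ring of six atoms, running C8, C2, S7, C4, C9, C6 and back to C8. As drawn, from left to right, this step is a hetero-Diels-Alder reaction of a diene with a thiocarbonyl compound. Partner A is `Cl[C:6]1=[CH:8]C[CH:4]=[CH:9]1`, which bears C4, C6, C8 and C9, and partner B is `C[C:2](=[S:7])c1ncco1`, which bears C2 and S7.

Two bonds form, C8-C2 and C4-S7. The four atoms at the ends of these new bonds are C8, C2, C4 and S7. C2-S7 drops to a single bond, C8-C6 drops to a single bond, C9-C4 drops to a single bond, and C6-C9 rises to a double bond. Chlorine stands on C6, the ring atom bonded to both C8 and C9. C8 and C4 are joined through a methylene group that takes no part in the bond changes as drawn. C2 carries a methyl group and an oxazole ring.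

Two questions follow from this drawing: how long are the new bonds at the transition state, and how far has each come? The optimised saddle point, with a single imaginary frequency of 349i cm-1, has C8-C2 at 2.32 Å and C4-S7 at 2.38 Å at the transition state. The path ends with a C8-C2 distance of 1.57 Å at the product end of the path and a C4-S7 distance of 1.89 Å.

How far has each bond come? Bond orders are Wiberg bond orders in the IAO basis and charges are IAO charges, at B3LYP-D3(BJ)/def2-SVP. C8-C2 has made 34% of its change in bond order at the transition state, and C4-S7 has made 43% of its change in bond order. On average the two forming bonds stand at 39% of their change in bond order, and this is an early transition state. The path has a single stage.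

What has become of the old bonds of the ring at the saddle point? Partner A shows a C6-C9 bond order of 1.37 at the transition state, a C8-C6 bond order of 1.41 and a C9-C4 bond order of 1.41. Partner B shows a C2-S7 bond order of 1.38.

Now the electrons: which partner gives them? Among the frontier orbitals, the gap from the HOMO of partner B to the LUMO of partner A at B3LYP-D3(BJ)/def2-SVP, 5.1 eV, is larger than the gap from the HOMO of partner A to the LUMO of partner B at B3LYP-D3(BJ)/def2-SVP, 3.4 eV. In the charges, partner A has given up 0.18 e of charge at the transition state, and partner B has taken up 0.18 e of charge at the transition state. What does the charge do at the two carbon atoms of the new bond between the partners? C2 shows -0.06 e on C2 at the reactant end of the path and -0.11 e on C2 at the transition state. C8 shows -0.16 e on C8 at the reactant end of the path and -0.13 e on C8 at the transition state.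

How high is the barrier? Unless something else is named, barriers are counted from the separated molecules and given in free energy (low modes after Grimme, 1 atm), in the gas phase, at ωB97M-V/def2-TZVP//B3LYP-D3(BJ)/def2-SVP. For this step the calculation gives a barrier that comes to 22.8 kcal/mol in free energy (low modes after Grimme, 1 atm) above the separated molecules at ωB97M-V/def2-TZVP//B3LYP-D3(BJ)/def2-SVP in the gas phase.

What does it cost to bend each partner into shape? The electronic distortion energy of partner A at B3LYP-D3(BJ)/def2-SVP in the gas phase, 14.1 kcal/mol, is larger than that of partner B, 9.9 kcal/mol. Against that stands an electronic interaction energy of -23.0 kcal/mol between the two distorted partners at the transition state at B3LYP-D3(BJ)/def2-SVP in the gas phase.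

Where does the step end? It closes with a -11.1 kcal/mol reaction energy in free energy (low modes after Grimme, 1 atm) between the separate, relaxed molecules of the two sides at ωB97M-V/def2-TZVP//B3LYP-D3(BJ)/def2-SVP in the gas phase.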